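Which groups sit on the reacting atoms of `c1cc([C@H:5]2O[CH2:8][CH:7]=[CH:1]2)ccn1>>c1cc(-[c:5]2o[cH:8][cH:7][cH:1]2)ccn1.[H][H]`? C5 carries H5, the ring oxygen, C1 and a pyridine ring, joined through the ring carbon opposite the pyridine nitrogen. C8 carries H8, a second hydrogen, the ring oxygen and C7. The two carbons that give up a hydrogen therefore both stand next to the ring oxygen, and C5 alone bears a group beyond hydrogen and the ring atoms.

What lies on their other side? C1 and C7 are joined by the one carbon-carbon double bond of the reactant, with C1 bonded to C5 and C7 bonded to C8. Each of C1 and C7 holds one hydrogen of its own.

What are the molecules as a whole? The reactant is a dihydrofuran bearing a pyridine ring: a five-membered ring of four carbons and one oxygen, joined by a single bond to a six-membered ring of five carbons and one nitrogen. The products are a furan that bears the same pyridine ring on a carbon next to oxygen, and dihydrogen.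

As drawn, from left to right, this step is a loss of dihydrogen from a five-membered ring (a 1,4-elimination across the ring).

Which bonds form and which break? One bond forms: H5-H8, which makes the dihydrogen. Two bonds break: H5-C5 and C8-H8. H5 comes from C5 and H8 from C8, the two carbons on either side of the ring oxygen.

What happens to the carbon framework? C5-C1 rises to a double bond. C7-C8 rises to a double bond. C1-C7 drops to a single bond. The one double bond of the reactant, between C1 and C7, gives way to two double bonds in the furan, one on each side of C1-C7.

How do the two carbons end up? In the furan, C5 holds the ring oxygen, the pyridine ring and its double bond to C1. C8 holds the ring oxygen, its remaining hydrogen and its double bond to C7. C5 is a stereocentre in the reactant, and in the furan it is a ring carbon with three neighbours. The pyridine ring stays attached to C5 throughout, and the ring oxygen stays bonded to both C5 and C8.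

How far a bond has come means the share that it has made of its change in Wiberg bond order between the path's two ends; energies are electronic, at B3LYP-D3(BJ)/def2-SVP, in the gas phase, counted from the minimum at the reactant end of the path. The barrier comes to 48.5 kcal/mol, the reaction energy to +6.1 kcal/mol. The saddle point has H5-H8 at 1.07 Å (bond order 0.40), H5-C5 at 1.51 Å (bond order 0.45) and C8-H8 at 1.46 Å (bond order 0.49).

46%: so far, on the mean, the three forming and breaking bonds have come at the saddle point; over 128 steps of the class, computed alike, the median is 47%, and the middle eight tenths run from 45% to 55%: this step lies at the lower edge of that span, within a point of its end. Up to a reaction energy of +10.1 kcal/mol, their median, these steps make up the less uphill half, with saddle points at a median of 45%; the other half at 48%: in this class the bonds have come less far at the saddle points of the less uphill steps; this step is of the less uphill half. Its class beside two others computed alike, in the order of their median reaction energies; each gives that median and the median of how far the bonds have come at the saddle points: 165 steps of the kind a Curtius rearrangement: -47.7 kcal/mol, 35%; 54 steps of the kind a ring closure of an alpha-diazoimine to a 1,2,3-triazole: -22.4 kcal/mol, 20%; this step's own class, 128 steps: +10.1 kcal/mol, 47%. On a next step of this step's class allow for 8 points to either side of the class's median: eight of ten or more of its steps lie within that; less far the less uphill that next step is. At the more reliable ωB97M-V/def2-TZVP the median reaction energy for the Curtius rearrangement would be about -56 kcal/mol in place of -47.7 kcal/mol.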